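`O=c1o[cH:6][cH:8][cH:9][cH:7]1.[CH:5]#[CH:2]>>O=C1O[C@H:6]2[CH:8]=[CH:9][C@@H:7]1[CH:5]=[CH:2]2`

`O=c1o[cH:6][cH:8][cH:9][cH:7]1.c1coc([C:5]#[CH:2])c1>>O=C1O[C@H:6]2[CH:8]=[CH:9][C@@H:7]1[C:5](c1ccco1)=[CH:2]2`

Read from left to right, both reactions drawn here are of one class: each is a Diels-Alder reaction of a 2-pyrone with an alkyne.

One thing differs between the two drawings: C5 carries a hydrogen in the hydrogen member and a 2-furyl group in the 2-furyl member. That furan ring is joined to C5 through the ring carbon next to its oxygen. The pyrone is the same molecule in both reactions, a six-membered ring lactone: the carbonyl carbon, the ring oxygen, then C6, C8, C9 and C7 in turn, with C7 bonded back to the carbonyl carbon. The alkyne is acetylene in the hydrogen member and a terminal alkyne bearing the furan ring in the 2-furyl member, with C5 and C2 as its two triply bonded carbons. C2 carries a hydrogen in both. Two bonds form, C7-C5 and C6-C2, and no bond breaks. The changed group therefore sits directly on an atom that gains a bond. C5-C2 is drawn double in the product, C9-C8 rises to a double bond, and C7-C9 and C8-C6 drop to single bonds. Each product is a bridged lactone with C6 and C7 as bridgeheads, linked by the lactone unit and by two carbon-carbon double bonds. In the 2-furyl member the furan ring stays on C5.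

The numbers compared are electronic energies at B3LYP-D3(BJ)/def2-SVP; the energies in both media rest on the geometries optimised in the gas phase; a gap is called only where it is larger than 1.0 kcal/mol; a barrier means, for both members, the height above the separated molecules.

In the gas phase, the hydrogen member has a barrier of 19.6 kcal/mol and the 2-furyl member one of 17.2 kcal/mol, a gap of 2.4 kcal/mol with the 2-furyl member as the lower.

The barriers in a conductor-like polarizable continuum model of acetonitrile are 20.5 kcal/mol for the hydrogen member and 17.3 kcal/mol for the 2-furyl member, a gap of 3.2 kcal/mol with the 2-furyl member as the lower.

With the change of medium the hydrogen member's barrier moves by +0.9 kcal/mol and the 2-furyl member's by +0.1 kcal/mol; the gap, the 2-furyl member's barrier less the hydrogen member's, goes from -2.4 kcal/mol to -3.2 kcal/mol: a move of 0.8 kcal/mol.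

Taking the counted pairs of the class together, 533 pairs of 315 reactions, a barrier's move has a median size of 1.2 kcal/mol, a gap's move one of 0.5 kcal/mol, and eight of ten gaps move by no more than 0.9 kcal/mol; among the 344 pairs with a called gap in the gas phase the order is the same in the conductor-like model of acetonitrile for 308, the other way round for none and too close to call for 36; the count takes in this pair too.

If a further pair of this class is in question, the gap in the conductor-like model of acetonitrile is estimated as the gap in the gas phase, plus or minus 0.9 kcal/mol in eight cases of ten; the barriers themselves move at least twice as far: 1.2 kcal/mol in the median against 0.5 kcal/mol; what is counted is what the change of medium does to a pair's gap, not the error of the continuum model.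

This pair's own move of the gap, 0.8 kcal/mol, lies within the 0.9 kcal/mol that covers eight cases of ten; the 2-furyl member has the lower barrier in the gas phase and in the conductor-like model of acetonitrile alike: the order holds.

How often such an estimate holds was counted on some computed cases of the class; for further cases it may hold less often.

On the same geometries the more reliable ωB97M-V/def2-TZVP gives gas-phase barriers of 23.3 kcal/mol for the hydrogen member and 25.4 kcal/mol for the 2-furyl member. By those values the hydrogen member has the lower barrier, the reverse of the order found above. In acetonitrile, by the same solvent shifts as above, they become 24.2 kcal/mol for the hydrogen member and 25.5 kcal/mol for the 2-furyl member, so there the hydrogen member has the lower barrier, the reverse of the order found above.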